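How high is the barrier for the saturated ring in this thiazole compound? The answer begins with the drawing: `Nc1nccc(-c2c(-c3cccc(NS(=O)(=O)c4cc(F)ccc4F)c3F)n[c:7]([C@@H:4]3[CH2:6][NH:2][CH2:10][CH2:5][NH:9]3)[s:1]2)n1` No bond forms or breaks: this is a piperazine ring moving out of its chair. The moving atoms run C4-C6-N2-C10-C5-N9, and the bond N9-C4 completes the ring. N2 carries H2, N9 carries H9, and C4 carries the thiazole through C7. The neighbouring thiazole carbons bear a pyrimidine with an amino group and a fluorinated phenyl ring linked to a second fluorinated ring through a sulfonamide. In the chair, C7 on C4 is axial, H2 on N2 is axial and H9 on N9 is axial. OrbMol v2 (a neural network potential) gave both geometries and energies.

Working from the drawing and the motion alone, the forecaster began with unsubstituted rings of this kind and judged that their nitrogens, carrying fewer hydrogens than carbons would, made eclipsing during the torsional passage somewhat milder than in cyclohexane. This chair did not look like the best one, for the thiazole carbon C7 stood axial on the same face as the axial H2 and the axial hydrogen on C5, a penalty the forecaster took as modest but real. Twisting the ring splayed C7 away from both, and that relief was counted against the barrier and the end energy alike. Working the other way, the thiazole nitrogen might accept a weak contact from H2 or H9, and the partial loss of that contact on twisting offset a little of the relief. Both nitrogen lone pairs sat equatorial at the start, the slightly less favourable arrangement, which suggested that the start was not deep. The remote pyrimidine and sulfonamide groups were treated as spectators, and the forecast settled on a barrier a little below that of the parent ring and a twist-boat somewhat nearer the start than in the parent.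

The calculation took that chair as its start and traced the path to the adjoining minimum. The two minima are a chair and a twist-boat. Gas-phase electronic energy is meant, measured from the starting minimum. The path from the start takes a climb of 12.6 kcal/mol to the saddle point. The barrier is that of one starting conformer. For the barrier the forecast stood at 9.5 kcal/mol, 3.1 kcal/mol too low. Counted from the start, the final form is 7.5 kcal/mol higher. The guess for end minus start, 4.5 kcal/mol, came out 3.0 kcal/mol too low. The same saddle point leaves a barrier of 5.1 kcal/mol for the way back. The total of the bond angles around N9 moves from about 330° through 349° in the transition structure to about 335°. A turn about C7-C4 comes with the motion. The potential was trained to match ωB97M-V/def2-TZVPD. Whether this chair is the lower of the two was not computed. This is the first leg of a ring inversion; the way on to the other chair was not computed.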